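`C1CC([CH2:2][CH2:5][O:8][CH:6]=[O:3])C1`

Notes to self: keep the ring of six reacting atoms at the transition state in view, H2, C2, C5, O8, C6 and O3. Drawn out, the step is `C1CC([CH2:2][CH2:5][O:8][CH:6]=[O:3])C1>>[OH:3][CH:6]=[O:8].C1CC([CH:2]=[CH2:5])C1`. The step drawn here, read from left to right, is an ester pyrolysis (syn elimination of an acid from a carboxylic or carbonic ester).

The left side is one molecule, `[O:3]=[CH:6][O:8][CH2:5][CH2:2]C1CCC1`, a formate ester, with carbonyl oxygen O3 and ester oxygen O8 both on C6, and O8 bound to the methylene carbon C5. The right side holds two molecules: formic acid, `[O:8]=[CH:6][OH:3]`, and vinylcyclobutane, `[CH2:5]=[CH:2]C1CCC1`. New on the product side is H2-O3, which makes O3 the hydroxyl oxygen of the acid. Gone are H2-C2 and C5-O8. C2-C5 rises to a double bond, the alkene of the product. O8-C6 also rises to a double bond, while C6-O3 drops to a single bond, and the carbonyl oxygen of the acid is O8, the former ester oxygen. As for what else is attached, C2 carries the cyclobutyl group, C5 has only hydrogens besides, and C6 bears a hydrogen in place of a carbon group.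

A reaction energy here is the product side's energy less the reactant side's, taken between the separate, relaxed molecules of the two sides; in this class one molecule becomes two; energies, geometries and harmonic frequencies alike come from B3LYP-D3(BJ)/def2-SVP, gas phase; each species counts as an ideal gas at 1 atm, 298.15 K. This step's reaction energy is 20.5 kcal/mol in electronic energy and 5.4 kcal/mol in free energy: a correction of -15.1 kcal/mol. The entropy term alone comes to -12.4 kcal/mol: two molecules move and turn freely where one did, and what was vibration is now free motion; the remaining -2.7 kcal/mol of the correction comes from zero-point energy and thermal enthalpy. For the 8,144 computed steps of whatever class in which one molecule becomes two, the largest with 24 non-hydrogen atoms, the median correction is -15.1 kcal/mol, four in five from -17.1 kcal/mol to -13.3 kcal/mol; without a class to go by, the estimate is the electronic reaction energy less 15.1 kcal/mol, give or take 2.0 kcal/mol. That margin comes from the steps counted, most of which lose a small molecule, and does not hold for every class: many steps that split a molecule take off about 18 kcal/mol. In this one class 226 steps are counted: median correction -14.9 kcal/mol, four fifths of them between -15.9 kcal/mol and -14.0 kcal/mol; this step lies inside that range. The finer rule puts the reaction energy in free energy of a further step of the class at its electronic reaction energy less 14.9 kcal/mol, margin 1.0 kcal/mol, as far as that range reaches from the median; the two margins come from how far the corrections scatter; the error of the level itself is in neither. On this step the rule by the count of molecules gives 5.4 kcal/mol, which is the computed value to the tenth. With the class's median instead, 20.5 kcal/mol less 14.9 kcal/mol makes 5.6 kcal/mol, 0.2 kcal/mol away from the computed 5.4 kcal/mol, inside the class's margin of 1.0 kcal/mol; the nearer estimate is the coarser one.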